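For this step, what barrier do two kinds of calculation on one set of geometries give, where does the step stand among its like, and what is to be allowed for on a next step of its like?

In `C[CH:7](C)[N:4](N)C[CH:2]=[O:6]>>C[CH:7](C)[O:6][CH:2]1C[N:4]1N`, the nitrogen N4 bears three groups: an amino group, an isopropyl group attached through C7, and a methylene group that leads on to C2. What is called its class here: steps of two public data sets, computed anew, whose bonds form, break and change in order between the same elements and in the same pattern as this one's.

C7 is the branching carbon of the isopropyl group: it carries two methyl groups and one hydrogen, and its remaining bond goes to N4. C2 is the aldehyde carbon: it carries one hydrogen, the methylene group and a double bond to O6. The reactant is a hydrazine with both of its carbon substituents on the one nitrogen N4. The amino nitrogen carries two hydrogens and stays outside the bonds that change. The methylene carbon is bonded to N4 and to C2 on both sides of the arrow. Neither drawn molecule carries a formal charge, and the step is an isomerisation: one molecule on the left, one on the right, made of the same atoms.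

Four bonds between labelled atoms change. C7-N4 breaks, and the isopropyl group leaves N4. C7-O6 forms, and this new bond places that group on oxygen. N4-C2 forms, joining the nitrogen to the aldehyde carbon. C2-O6 drops to a single bond. At the saddle point the reacting atoms N4, C2, O6 and C7 form a ring of four atoms. The product `C[CH:7](C)[O:6][CH:2]1C[N:4]1N` is an aziridine: new in it is a three-membered ring of N4, C2 and the methylene carbon, with the amino group on N4, and an isopropoxy group, bound through O6, and one hydrogen on C2.

Gas phase, electronic energies, barriers from the minimum at the reactant end of the path; the geometries come from B3LYP-D3(BJ)/def2-SVP. At B3LYP/def2-SVP this step's barrier is 80.6 kcal/mol, at B3LYP-D3(BJ)/def2-SVP 81.4 kcal/mol: a move by +0.8 kcal/mol. Its class, 96 steps computed alike, has a median of -0.3 kcal/mol for that change, with eight of ten from -1.0 kcal/mol to +0.2 kcal/mol: this step lies over the upper end of that span. A small median move, -0.3 kcal/mol: what counts on a next step of this class computed alike is the allowance, 0.7 kcal/mol around the barrier at B3LYP/def2-SVP with the median added: it held in eight of ten or more of these steps. For this step the sum did not come within the allowance: 80.3 kcal/mol, 1.1 kcal/mol from its barrier at B3LYP-D3(BJ)/def2-SVP; without the median added the miss is 0.8 kcal/mol; this step is one of the 96 steps counted.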